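Exam question: by what path does the ring ketone `CC(C)(C)[CH:1]1[CH2:7][C:4](=O)[CH2:3]1` come apart into `C=CC(C)(C)C` and `C=C=O`, and how high is the barrier on that path?

The answer starts from the drawn groups. The reactant is a cyclobutanone, with a four-membered ring of carbon atoms. One ring carbon, C1, carries the tert-butyl group and one hydrogen. Its two neighbours in the ring are the methylene carbons C3 and C7. Both of these are bonded to C4, the carbonyl carbon, which bears the oxygen. No other group sits on the ring.

Comparing the reactant with the two products fixes the bond changes. C7-C1 breaks and C3-C4 breaks, so two of the four ring bonds are lost and two separate molecules result. C7-C4 rises to a double bond, and these two carbons with the oxygen make up the ketene. C1-C3 rises to a double bond, and these two carbons make up the alkene, with the tert-butyl group still on C1 and C3 as its methylene end.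

As drawn, from left to right, this step is a [2+2] cycloreversion of a cyclobutanone to a ketene and an alkene.

Four questions would arise from these structures alone: the height of the barrier, the place of the transition state, the sequence of the two ruptures and the shape of the path. The forecaster reasoned that two carbon-carbon single bonds would have to rupture at once, and it judged that costly. It expected a high barrier. The transition state should sit late along the path, with both breaking bonds stretched toward the products. The forecaster argued that C7-C1 should stretch first. Cleavage there was thought to place developing positive or radical character on C1. The tert-butyl group should stabilise that character by inductive donation. The end at C7 would be delocalized toward the carbonyl oxygen. The forecaster reasoned that C3-C4 would let go last. In the forward cycloaddition the central ketene carbon should be the electrophilic site, and that bond should form first there. The forecaster expected one stage, a single continuous descent from one transition state with no distinct intermediate.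

Now the path itself, from the reactant end onward. The level is B3LYP-D3(BJ)/def2-SVP in the gas phase and the energies are given in electronic energy, unless something else is named; a barrier is counted from the minimum at the reactant end of the path. The bond orders are of Wiberg's kind, in the IAO basis.

The two ring bonds to watch are C7-C1 and C3-C4, by their lengths and by their bond orders. 50% into the stretch of the path in which the bonds change, the electronic energy at B3LYP-D3(BJ)/def2-SVP in the gas phase stands at 49.6 kcal/mol above the minimum at the reactant end of the path; C7-C1 is 2.53 Å long (bond order 0.41), C3-C4 is 1.64 Å long (0.75).

Where does the transition state lie? The transition state comes at 58% of the stretch of the path in which the bonds change.

How high is that saddle point? The calculation finds a 50.4 kcal/mol barrier in electronic energy above the minimum at the reactant end of the path at B3LYP-D3(BJ)/def2-SVP in the gas phase. Beside it stands a 55.3 kcal/mol barrier in electronic energy above the minimum at the reactant end of the path at ωB97M-V/def2-TZVP//B3LYP-D3(BJ)/def2-SVP in the gas phase. On the height of the climb, the blind forecast of 58.0 kcal/mol for the barrier in electronic energy above the minimum at the reactant end of the path at B3LYP-D3(BJ)/def2-SVP in the gas phase lies 7.6 kcal/mol over the calculated value. Concerning the place of the saddle point, the blind forecast that the transition state would be late does not hold: judged by how far the bond changes have come, the transition state is central.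

Do the two ring bonds change together or one after the other? C7-C1 is half changed at 44% of the stretch of the path in which the bonds change, and C3-C4 is half changed at 66% of that stretch. At the transition state, C7-C1 is further along than C3-C4. The blind forecast that C7-C1 would change before C3-C4 along the path holds: along the path C7-C1 changes before C3-C4.

And how does the path run as a whole: in one passage, or with a stop on the way? The forecast that the path would run in one stage holds: the path runs in one stage.

What remains to look at is the same pair of ring bonds, C7-C1 and C3-C4, on the far side of the saddle point. 75% into the stretch of the path in which the bonds change, the electronic energy at B3LYP-D3(BJ)/def2-SVP in the gas phase stands at 45.8 kcal/mol above the minimum at the reactant end of the path; C7-C1 is 2.74 Å long (bond order 0.09), C3-C4 is 2.01 Å long (0.31).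

At 75% of that stretch the path is not yet at its end: the energy there lies 23.1 kcal/mol above the minimum at the product end of the path. The calculation gives a reaction energy of 22.7 kcal/mol in electronic energy between the minima at the two ends of the path at B3LYP-D3(BJ)/def2-SVP in the gas phase.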